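The forecaster could see the two drawn sides of the step, the list of bonds that change, and the level and medium at which the answer would be given; it could see no energy, no length and no bond order. The reactant is `COC(O)(O)C(C)C`, with labels `C[CH:7](C)[C:4](O)(O)[O:1][CH3:9]`. C4 carries two hydroxyl groups, the isopropyl carbon C7 and the methoxy oxygen O1, and O1 is bonded to the methyl carbon C9, which bears H9. On the product side stand `[CH2:9]=[O+:1][C-:4](O)O` and `C[CH2:7]C`. Three bonds are rewritten in the drawing. C4-C7 breaks. C9-H9 breaks. C7-H9 forms, and this closes the isopropyl fragment to propane. The reacting atoms C7, C4, O1, C9 and H9 make a ring of five atoms at the transition state. The fragment that remains is drawn with a negative formal charge on C4 and a positive one on O1.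

From these structures the forecaster reasoned that the isopropyl group would leave C4 as a developing carbanion and would pick up the hydrogen from C9 in the same motion. It thought that a ring of five atoms should be a poor arrangement for passing a hydrogen across. The forecaster judged that the charge-separated fragment would lie very high in energy above the closed-shell reactant. It reasoned that two strong bonds would be given up for only one new bond to hydrogen and a weak gain between carbon and oxygen. The hydroxyl groups on C4 and the methyl groups on C7 were expected to help only slightly. Because the products should lie so high, the forecaster concluded that the transition state would look like them. The carbon-carbon bond was expected to be largely broken and much stretched. The hydrogen was expected to be past the midpoint of its way to C7, and its old bond to C9 should be stretched but still present. The poor ring and the costly products should together give a very high barrier, in the forecaster's view.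

The geometry comes first. The path starts from C4-C7 at 1.54 Å at the reactant end of the path and C9-H9 at 1.10 Å. The saddle point located by the calculation shows C7-H9 at 1.29 Å and C4-C7 at 2.43 Å and C9-H9 at 1.52 Å at the transition state. It has a single imaginary frequency of 1004i cm-1, and in that mode C7-H9 makes up 49% of the stretching of the three forming and breaking bonds in the imaginary mode, while C9-H9 makes up 49% of the stretching of the three forming and breaking bonds in the imaginary mode. For the carbon-carbon bond, C4-C7 makes up 2% of the stretching of the three forming and breaking bonds in the imaginary mode.

How far have the bonds changed at that point? Here bond orders are Wiberg bond orders in the IAO basis and charges are IAO charges, at B3LYP-D3(BJ)/def2-SVP. The calculation gives C4-C7 with a bond order of 0.22 at the transition state, and C4-C7 stands at 77% of its change in bond order. For the two bonds to hydrogen, at the transition state, C9-H9 and C7-H9 are about equally far along, and along the path C9-H9 and C7-H9 change together. Over all three, the three forming and breaking bonds have made 67% of their change in bond order on average at the transition state. Along the path the bonds change in one stage. The charges tell how the leaving carbon changes: the calculation gives C7 with a charge of -0.11 e at the reactant end of the path and then C7 with a charge of -0.26 e at the transition state.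

The energies remain. For these, the level is ωB97M-V/def2-TZVP//B3LYP-D3(BJ)/def2-SVP in the gas phase and the energies are given in electronic energy, unless something else is named; a barrier is counted from the minimum at the reactant end of the path. The calculation gives a reaction energy of 81.7 kcal/mol in electronic energy between the minima at the two ends of the path at ωB97M-V/def2-TZVP//B3LYP-D3(BJ)/def2-SVP in the gas phase. For the height of the saddle point, the same saddle point gives a barrier in electronic energy above the minimum at the reactant end of the path in the gas phase of 88.7 kcal/mol at B3LYP-D3(BJ)/def2-SVP, 97.3 kcal/mol at M06-2X/def2-TZVP and 96.5 kcal/mol at ωB97M-V/def2-TZVP.

The guesses can now be taken one by one. On the character of the saddle point: the blind forecast that the transition state would be late holds: the transition state is late. On the carbon-carbon distance: the blind forecast of 2.30 Å for C4-C7 at the transition state came out 0.13 Å too short, which counts as a hit. On the bond from C9 to the hydrogen: the forecast of 1.38 Å for C9-H9 came out 0.14 Å too short, which counts as a hit. On the height: the blind forecast of 74.0 kcal/mol for the barrier in electronic energy above the minimum at the reactant end of the path at ωB97M-V/def2-TZVP//B3LYP-D3(BJ)/def2-SVP in the gas phase came out 22.5 kcal/mol too low.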